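How high is the barrier of this step, and what does that one word stand for when a single saddle point can be quoted as several numbers?

Look at the drawing first: `CC(=O)O[C:4]([CH:3]=[CH2:6])=[CH2:8].CN(C)C(=O)[C:2]#[CH:9]>>CC(=O)O[C:4]1=[CH:3][CH2:6][CH:9]=[C:2](C(=O)N(C)C)[CH2:8]1`. C4 carries the acetoxy group, and its neighbours are C3 and C8. C6 and C8 are the two methylene ends of the diene. In the other molecule C2 bears the dimethylamide group, and C9 is the hydrogen end of the triple bond. C6-C9 and C8-C2 form, and a six-membered ring closes. C3-C4 rises to a double bond, C6-C3 and C4-C8 each drop to a single bond, and C9-C2 drops to a double bond.

As drawn, from left to right, this step is a Diels-Alder reaction with an alkyne as the dienophile.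

Turning an acyl group about its bond to the alkyne carbon can give more than one saddle point, and only one of them is given here, so its barrier is not shown to be the lowest; a check of eight reactions of amide, aldehyde, trifluoromethyl ketone and diester alkynes (b3lyp-d3bj with def2-svp, up to five starts each) found two to four, the two lowest about the same in height on six, close on two.

What would one expect from the structures alone? The forecaster reasoned that the acetoxy oxygen would push electrons into the diene and that the amide would pull them from the alkyne. It reasoned that an alkyne should be somewhat less reactive than the matching alkene because its linear carbons must bend. It judged the amide a moderate activator. The forecaster thought the two groups on either side of C8 would make the charge distribution a little less stabilizing than in the other pairing. The forecaster argued that two pi bonds would give way to two strong sigma bonds, so the step should run downhill in electronic energy.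

Now for the numbers. Here the level is ωB97M-V/def2-TZVP//B3LYP-D3(BJ)/def2-SVP in the gas phase, energies are told in electronic energy and a barrier is measured from the separated molecules, save where something else is named. The calculation gives a barrier of 16.3 kcal/mol at ωB97M-V/def2-TZVP//B3LYP-D3(BJ)/def2-SVP in the gas phase, in electronic energy, above the separated molecules. On the height of the climb, the blind forecast of 21.0 kcal/mol for the barrier in electronic energy above the separated molecules at ωB97M-V/def2-TZVP//B3LYP-D3(BJ)/def2-SVP in the gas phase turned out 4.7 kcal/mol too high.

That is the bare electronic energy, and every other kind of energy starts from it. With zero-point energy included, the step stands at a barrier of 17.2 kcal/mol at ωB97M-V/def2-TZVP//B3LYP-D3(BJ)/def2-SVP in the gas phase, in electronic energy with zero-point energy, above the separated molecules.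

The enthalpy of activation is the enthalpy difference between the saddle point and the separated molecules, which counts the zero-point energy, the thermal energy of motion and the pressure-volume term on top of the electronic energy.

In enthalpy, the step shows a barrier of 16.7 kcal/mol at ωB97M-V/def2-TZVP//B3LYP-D3(BJ)/def2-SVP in the gas phase, in enthalpy, above the separated molecules. Free energy comes next, with a barrier of 31.0 kcal/mol at ωB97M-V/def2-TZVP//B3LYP-D3(BJ)/def2-SVP in the gas phase, in free energy (harmonic, 1 atm), above the separated molecules. A separate treatment of the low modes yields a barrier of 31.6 kcal/mol at ωB97M-V/def2-TZVP//B3LYP-D3(BJ)/def2-SVP in the gas phase, in free energy (low modes after Grimme, 1 atm), above the separated molecules. The standard state is the remaining choice, and it brings a barrier of 29.1 kcal/mol at ωB97M-V/def2-TZVP//B3LYP-D3(BJ)/def2-SVP in the gas phase, in free energy (harmonic, 1 M), above the separated molecules. Both choices at once bring a barrier of 29.7 kcal/mol at ωB97M-V/def2-TZVP//B3LYP-D3(BJ)/def2-SVP in the gas phase, in free energy (low modes after Grimme, 1 M), above the separated molecules.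

Now keep the structures fixed and change the method that prices them. One set of structures, the saddle point and the minima on both sides as optimised at B3LYP-D3(BJ)/def2-SVP, gives a barrier in electronic energy above the separated molecules in the gas phase of 11.0 kcal/mol at B3LYP-D3(BJ)/def2-SVP, 13.6 kcal/mol at B3LYP-D3(BJ)/def2-TZVP, 11.4 kcal/mol at PBE0-D3(BJ)/def2-TZVP, 17.5 kcal/mol at ωB97X-D/def2-TZVP and 16.3 kcal/mol at ωB97M-V/def2-TZVP.

Take three of these in turn. First, set against B3LYP-D3(BJ)/def2-SVP, B3LYP-D3(BJ)/def2-TZVP//B3LYP-D3(BJ)/def2-SVP raises the barrier, counted from the separated molecules, by 2.6 kcal/mol; both barriers are in electronic energy in the gas phase. Next, set against B3LYP-D3(BJ)/def2-SVP, PBE0-D3(BJ)/def2-TZVP//B3LYP-D3(BJ)/def2-SVP moves the barrier, counted from the separated molecules, by 0.4 kcal/mol: the two values count as about the same; both barriers are in electronic energy in the gas phase. Then, set against B3LYP-D3(BJ)/def2-SVP, ωB97X-D/def2-TZVP//B3LYP-D3(BJ)/def2-SVP raises the barrier, counted from the separated molecules, by 6.5 kcal/mol; both barriers are in electronic energy in the gas phase.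

The medium comes last, with four continuum treatments to go through. With the first, the barrier, counted from the separated molecules, moves by 0.9 kcal/mol on the way from the gas phase into a conductor-like polarizable continuum model of acetonitrile, at B3LYP-D3(BJ)/def2-SVP, in electronic energy: the two values count as about the same. With the second, the barrier, counted from the separated molecules, moves by 0.5 kcal/mol on the way from the gas phase into the SMD (solvation model based on density) continuum model of acetonitrile, at B3LYP-D3(BJ)/def2-SVP, in electronic energy: the two values count as about the same. With the third, the barrier, counted from the separated molecules, moves by 0.5 kcal/mol on the way from the gas phase into a conductor-like polarizable continuum model of toluene, at B3LYP-D3(BJ)/def2-SVP, in electronic energy: the two values count as about the same. With the fourth, the barrier, counted from the separated molecules, moves by 0.4 kcal/mol on the way from the gas phase into the SMD (solvation model based on density) continuum model of toluene, at B3LYP-D3(BJ)/def2-SVP, in electronic energy: the two values count as about the same.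

Where does the step lead? The path has a -59.4 kcal/mol reaction energy at B3LYP-D3(BJ)/def2-SVP in the gas phase, in electronic energy, between the minima at the two ends of the path. The calculation finds a -59.8 kcal/mol reaction energy at ωB97M-V/def2-TZVP//B3LYP-D3(BJ)/def2-SVP in the gas phase, in electronic energy, between the minima at the two ends of the path. The step also shows a -67.3 kcal/mol reaction energy at ωB97M-V/def2-TZVP//B3LYP-D3(BJ)/def2-SVP in the gas phase, in electronic energy, between the separate, relaxed molecules of the two sides. As for the energy of the whole step, the blind forecast of -52.0 kcal/mol for the reaction energy in electronic energy between the separate, relaxed molecules of the two sides at ωB97M-V/def2-TZVP//B3LYP-D3(BJ)/def2-SVP in the gas phase turned out 15.3 kcal/mol too high.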